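The question is which bonds change in `COC(OC)[C:9]1=[CH:3][CH2:5][N:6]=[N:7][CH2:4]1>>COC(OC)[C:9]([CH:3]=[CH2:5])=[CH2:4].[N:6]#[N:7]` and how high the barrier of this step stands. The one substituent on the ring is the dimethoxymethyl group, which stands on C9: its carbon is joined to C9 and carries two methoxy groups and one hydrogen. C9 is joined by a double bond to C3, which carries one hydrogen, and by a single bond to C4, a methylene carbon. C3 is joined in turn to C5, a second methylene carbon. C4 and C5 each end at a nitrogen, C5 at N6 and C4 at N7, and N6 and N7 are joined by a double bond. Going round, C9, C3, C5, N6, N7 and C4 make a six-membered ring. C9, the carbon with the substituent, is thus one bond from C3 and C4 and two bonds from C5 and N7.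

The right-hand side of the reaction holds two molecules, dinitrogen `[N:6]#[N:7]` and the diene `[CH2:5]=[CH:3][C:9](=[CH2:4])C(OC)OC`. Comparing the two sides, C5-N6 breaks and C4-N7 breaks in the same step, so the ring opens at both nitrogens and N6 and N7 leave as one molecule. Two bonds break, and no pair of atoms that stood apart in the reactant becomes bonded. N6-N7 rises to a triple bond. The four carbons that remain make an open chain running C4, C9, C3, C5. In that chain C3-C5 rises to a double bond and C4-C9 rises to a double bond, while C3-C9 drops to a single bond. The dimethoxymethyl group stays on C9, and none of its bonds changes. The remaining question is the height of the saddle point that links the reactant to these two products.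

No structure was relaxed in a solvent: each number there rests on single points at the gas-phase geometries and is set against the gas phase; energies are electronic, at B3LYP-D3(BJ)/def2-SVP, the barrier counted from the minimum at the reactant end of the path; 0.5 kcal/mol or less counts as about the same. For this loss of dinitrogen the calculation arrives at a barrier of 9.2 kcal/mol in the gas phase. In the conductor-like model acetonitrile raises the barrier by 2.2 kcal/mol and toluene raises it by 1.2 kcal/mol. In SMD acetonitrile raises the barrier by 3.0 kcal/mol and toluene raises it by 1.7 kcal/mol. For acetonitrile SMD leaves the barrier 0.8 kcal/mol above the conductor-like model's, the larger of the two gaps between the models. Charges are IAO charges. The labelled atoms are the ring atoms C9, C3, C5, N6, N7 and C4 as drawn, where C5-N6 and C4-N7 break, N6-N7 rises to a triple bond, C3-C5 and C4-C9 rise to double bonds, and C3-C9 drops to a single bond. Signs aside, the labelled atoms bear about as much charge at the transition state as at the reactant end of the path. Of every 100 steps computed alike whose labelled atoms bear about as much charge, signs aside, at the transition state, acetonitrile in the conductor-like model lowers the barrier in 54, leaves it about the same in 33 and raises it in 13: this step is one of the 13 with the higher barrier; in SMD acetonitrile raises this step's barrier.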